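`Clc1ccccc1-c1cc[c:2]2c(c1)[c:9]([C:5](=[O:1])[O-:6])[n:8][o:4]2`

The reactant is an anion built on a heterocycle. This heterocycle is a five-membered ring fused to a benzene ring. The carboxylate carbon C5 carries O1 and O6, with the negative charge drawn on O6, and C5 is bonded to the ring carbon C9. Around the ring, C9 is doubly bonded to N8, N8 is singly bonded to O4, and O4 is bonded to the benzene carbon C2. The benzene ring also carries a chlorophenyl group, which holds none of the labelled atoms.

The step as drawn is `Clc1ccccc1-c1cc[c:2]2c(c1)[c:9]([C:5](=[O:1])[O-:6])[n:8][o:4]2>>[O:1]=[C:5]=[O:6].Clc1ccccc1-c1cc[c:2]([O-:4])c([C:9]#[N:8])c1`. As drawn, from left to right, this step is a Kemp decarboxylation, in which a 1,2-benzisoxazole-3-carboxylate loses carbon dioxide as the N-O bond breaks, drawn as one step.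

Reading across the arrow, two bonds break: C5-C9 and N8-O4. The loss of N8-O4 opens the five-membered ring. C5 departs with O1 and O6 as carbon dioxide, and O6-C5 rises to a double bond. C9 and N8 remain on the benzene ring as a cyano group, while O4 stays on C2 and now bears the negative charge of a phenolate.

Three questions remain open. How high is the saddle point between these two ends? How does that height vary when the energy is evaluated by other methods, or with another surrounding medium? And where does the step lead?

Throughout, the level is ωB97M-V/def2-TZVP//B3LYP-D3(BJ)/ma-def2-SVP (with p functions on hydrogen) in a conductor-like polarizable continuum model of acetonitrile, the energies are given in electronic energy and a barrier is counted from the reactant at its lowest located minimum, unless something else is named; the geometries were optimised in that medium too. The step has a 28.2 kcal/mol barrier at ωB97M-V/def2-TZVP//B3LYP-D3(BJ)/ma-def2-SVP (with p functions on hydrogen) in a conductor-like polarizable continuum model of acetonitrile, in electronic energy, above the reactant at its lowest located minimum.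

The next comparison leaves the structures untouched and replaces only the method that assigns them an energy. With the saddle point and the minima on both sides kept as optimised at B3LYP-D3(BJ)/ma-def2-SVP (with p functions on hydrogen), the barrier in electronic energy above the reactant at its lowest located minimum in a conductor-like polarizable continuum model of acetonitrile comes to 20.3 kcal/mol at B3LYP-D3(BJ)/ma-def2-SVP (with p functions on hydrogen), 17.4 kcal/mol at B3LYP-D3(BJ)/def2-TZVP, 24.4 kcal/mol at PBE0-D3(BJ)/def2-TZVP, 26.9 kcal/mol at ωB97X-D/def2-TZVP and 28.2 kcal/mol at ωB97M-V/def2-TZVP.

The surrounding medium is the remaining variable, and three continuum media can be compared. For the first of them, going from the gas phase to a conductor-like polarizable continuum model of dichloromethane at B3LYP-D3(BJ)/ma-def2-SVP (with p functions on hydrogen), both on the geometries optimised in a conductor-like polarizable continuum model of acetonitrile, in electronic energy, raises the barrier, counted from the reactant at its lowest located minimum, by 11.0 kcal/mol. The second is the medium in which the structures were optimised, and here going from the gas phase to a conductor-like polarizable continuum model of acetonitrile at B3LYP-D3(BJ)/ma-def2-SVP (with p functions on hydrogen), both on the geometries optimised in a conductor-like polarizable continuum model of acetonitrile, in electronic energy, raises the barrier, counted from the reactant at its lowest located minimum, by 12.2 kcal/mol. For the third, going from the gas phase to a conductor-like polarizable continuum model of water at B3LYP-D3(BJ)/ma-def2-SVP (with p functions on hydrogen), both on the geometries optimised in a conductor-like polarizable continuum model of acetonitrile, in electronic energy, raises the barrier, counted from the reactant at its lowest located minimum, by 12.4 kcal/mol.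

The remaining question concerns the two ends of the path, the carboxylate on one side and carbon dioxide with the phenolate on the other. The step has a reaction energy of -27.0 kcal/mol at ωB97M-V/def2-TZVP//B3LYP-D3(BJ)/ma-def2-SVP (with p functions on hydrogen) in a conductor-like polarizable continuum model of acetonitrile, in electronic energy, between the minima at the two ends of the path. The path shows a reaction energy of -25.9 kcal/mol at B3LYP-D3(BJ)/ma-def2-SVP (with p functions on hydrogen) in a conductor-like polarizable continuum model of acetonitrile, in electronic energy, between the minima at the two ends of the path.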